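Groups around the reacting atoms, straight from the drawing: `c1coc([C:2](CCC/[CH:9]=[CH:4]/[CH:8]=[CH2:7])=[CH2:6])c1>>c1coc([C@@:2]23CCC[C@@H:9]2[CH:4]=[CH:8][CH2:7][CH2:6]3)c1`. C2 carries a furan ring, attached through the ring carbon next to oxygen, and a chain of three methylene groups, and it is double-bonded to C6, a bare methylene end. The chain runs on to C9, which has one hydrogen and is double-bonded to C4. C4 is singly bonded to C8, and C8 is double-bonded to C7, another methylene end. The reactant is one open chain: a diene running from C9 to C7, an alkene C2-C6 with the furan on its inner carbon, and the three methylene groups tying C2 to C9. Two bonds form, C7-C6 at one end of the diene and C9-C2 at the other, and in the same step C6-C2, C7-C8 and C4-C9 each drop to a single bond while C8-C4 rises to a double bond. The product holds two new rings: a six-membered one closed by the two new bonds, and a five-membered one made of the chain with C2 and C9. C2 now has four carbon neighbours, C9 three carbons and a hydrogen.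

We have computed 30 reactions of this reaction's class ourselves and counted them into a card (the numbers of one class's reactions, counted together); as drawn, each of them is an intramolecular Diels-Alder reaction; without exception they start from a triene whose diene and alkene are joined by a three-carbon tether; for each the path counted is the one that gives a cis ring fusion. A barrier counts from the minimum at the reactant end of the path; all energies are electronic, at ωB97M-V/def2-TZVP//B3LYP-D3(BJ)/def2-SVP in the gas phase. The card's barriers: median 24.3 kcal/mol; eight in ten from 22.5 kcal/mol to 26.8 kcal/mol. For a member left out, the estimate by the others' median lies 1.3 kcal/mol from its calculated barrier on the mean; it comes within two kcal/mol for 73% of the members. The card's estimate for this reaction, made without it, comes to 24.3 kcal/mol. For this reaction the calculation gives a barrier of 25.4 kcal/mol. The range of eight in ten of the card's barriers has this one inside it. The estimate came out 1.1 kcal/mol too low, a miss about as large as the card's mean error of 1.3 kcal/mol. The two forming bonds go by length on the card: the shorter of each reaction with the shorter ones, the longer with the longer; at the saddle point, the shorter forming bond (C7-C6 here) spans 2.11 Å to 2.24 Å over the card's middle eight tenths, is estimated at 2.17 Å and calculated at 2.05 Å; the longer forming bond (C9-C2 here) spans 2.26 Å to 2.47 Å over the card's middle eight tenths, is estimated at 2.32 Å and calculated at 2.51 Å.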